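Which groups sit on and next to the reacting atoms? The step as drawn is `CO[c:5]1o[cH:9][cH:6][cH:2]1.c1csc([CH:8]=[O:1])c1>>CO[C@@:5]12O[C@@H:9]([CH:6]=[CH:2]1)[C@@H:8](c1cccs1)[O:1]2`.

As drawn, from left to right, this step is a hetero-Diels-Alder reaction of a diene with a heterodienophile.

What is each molecule on the left? The diene `CO[c:5]1[cH:2][cH:6][cH:9]o1` is a furan, a five-membered ring with one oxygen. A methoxy group sits on C5, and the ring oxygen joins C5 to C9, which carries a hydrogen. The heterodienophile `[O:1]=[CH:8]c1cccs1` is an aldehyde: a thiophene ring carries C8, which has one hydrogen and a double bond to O1.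

Which atoms meet? The ends of the diene are C5 and C9, with C2 and C6 between them, each bearing a hydrogen. Two bonds form: the new bond C9-C8 links a furan carbon to the aldehyde carbon, and the new bond C5-O1 links the methoxy-bearing carbon to the aldehyde oxygen.

Which bonds are gone? No bond breaks as drawn, but three double bonds of the left side are lost as such. C9-C6 drops to a single bond, C2-C5 drops to a single bond, and C8-O1 drops to a single bond. C6-C2 rises to a double bond.

What is the product? `CO[C@:5]12[CH:2]=[CH:6][C@H:9](O1)[C@@H:8](c1cccs1)[O:1]2` is bicyclic: C5, C2, C6, C9, C8 and O1 make a ring of six atoms, and the former furan oxygen bridges C5 and C9. C5 now carries three oxygens, those of the methoxy group, the bridge and O1. C8 carries the thiophene ring, a hydrogen, O1 and C9.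

The comparison is of electronic energies in the gas phase; both levels are run on one set of geometries, from B3LYP-D3(BJ)/def2-SVP; by reaction energy is meant the difference between the separate, relaxed molecules of the two sides. This step's reaction energy is 11.4 kcal/mol at B3LYP/def2-SVP and 3.2 kcal/mol at B3LYP-D3(BJ)/def2-SVP: the reaction energy shifts by -8.2 kcal/mol. Over 648 counted steps of this class, the median shift is -6.7 kcal/mol and eight of ten fall between -8.3 kcal/mol and -5.1 kcal/mol; this step, one of those counted, lies inside that span. As to a further step of the class, take 6.7 kcal/mol off the value at B3LYP/def2-SVP, and the result estimates its reaction energy at B3LYP-D3(BJ)/def2-SVP; the margin is 1.6 kcal/mol, that span's farthest reach from its median; it is the shift's spread that the margin measures: how near either level comes to the true value is another matter. This step by the rule: 11.4 kcal/mol less 6.7 kcal/mol comes to 4.7 kcal/mol; the value computed at B3LYP-D3(BJ)/def2-SVP is 3.2 kcal/mol, 1.5 kcal/mol away, inside the margin. With the geometries unchanged, a better level, ωB97M-V/def2-TZVP, gives this step a reaction energy of -2.4 kcal/mol. Whether the step is uphill or downhill therefore depends on the level.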